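Take the bonds that have to be made and broken, named by their atom labels, and read them off this reaction: `O=c1o[c:5](-c2ccccc2)[cH:3][cH:2][cH:4]1.CC(=O)[C:9]#[CH:8]>>CC(=O)[C:9]1=[CH:8][C@@H:4]2C(=O)O[C@@:5]1(c1ccccc1)[CH:3]=[CH:2]2`. As drawn, from left to right, this step is a Diels-Alder reaction of a 2-pyrone with an alkyne.

Which bonds have to be made? Two: C4-C8 and C5-C9. Which have to be broken? None; every other change you see is a change of bond order. Now, what are the partners? The pyrone `O=c1[cH:4][cH:2][cH:3][c:5](-c2ccccc2)o1` is a six-membered ring of five carbons and one oxygen. Walk around it and you pass the ring oxygen, C5, C3, C2, C4 and the ring carbonyl carbon, which is bonded back to the oxygen. Drawn with localised bonds, the ring has its carbon-carbon double bonds at C3-C5 and C4-C2. C5 carries the phenyl group, and C4 carries a hydrogen. The alkyne `[CH:8]#[C:9]C(C)=O` has a hydrogen on C8 and an acetyl group on C9.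

Which end goes where? The hydrogen-bearing C8 bonds to C4, and the acetyl-bearing C9 bonds to C5. What becomes of the bonds already there? C3-C5 drops to a single bond, and so does C4-C2. C2-C3 rises to a double bond, and C8-C9 drops to a double bond.

What is new in the product `CC(=O)[C:9]1=[CH:8][C@H:4]2[CH:2]=[CH:3][C@:5]1(c1ccccc1)OC2=O`? It is bicyclic: C4 and C5 are now bridgeheads, joined by three bridges, one through C8 and C9, one through C2 and C3, and one through the carbonyl carbon and the ring oxygen. C4 keeps its hydrogen, and C5 keeps its phenyl group.

Both barriers are electronic energies in the gas phase, counted from the separated molecules, on geometries from B3LYP-D3(BJ)/def2-SVP. 17.5 kcal/mol at M06-2X/def2-TZVP, 17.6 kcal/mol at ωB97M-V/def2-TZVP: this step's barrier moves by +0.1 kcal/mol between the two. Its class, 77 steps computed alike, has a median of -0.6 kcal/mol for that change, with eight of ten from -0.9 kcal/mol to +0.1 kcal/mol: this step lies at the upper edge of that span. A next step of this class computed alike: its barrier at M06-2X/def2-TZVP plus the class's median, give or take 0.7 kcal/mol, is what to expect at ωB97M-V/def2-TZVP: it held in eight of ten or more of these steps. For this step the sum is 16.9 kcal/mol and the barrier at ωB97M-V/def2-TZVP 17.6 kcal/mol: 0.7 kcal/mol apart, within the allowance; without the median added the miss is 0.1 kcal/mol; this step is itself among the 77 steps counted.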